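Which bonds change in the step `[CH:4]#[N+:9][NH-:2].CC(=O)O[CH:1]=[CH2:5]>>CC(=O)O[C@@H:1]1[NH:2][N:9]=[CH:4][CH2:5]1`, and how high is its barrier?

The ring of atoms in which the bonds change has five atoms at the transition state: C4, N9 and N2 from one partner, C1 and C5 from the other. The partner `[CH:4]#[N+:9][NH-:2]` is an open chain. C4 carries one hydrogen and is joined to N9 by a triple bond. N9 bears a formal positive charge. N2 carries one hydrogen, is joined to N9 by a single bond and bears a formal negative charge. The two ends of this chain are therefore C4 and N2.

The partner `CC(=O)O[CH:1]=[CH2:5]` brings the double bond C5-C1. C1 carries one hydrogen and the oxygen of the acetate group, and C5 is the methylene end. The ends of the chain meet the ends of the double bond, with C4 joining C5 and N2 joining C1. So C4-C5 forms and N2-C1 forms, and these are the two new bonds of the step. C4-N9 drops to a double bond. C5-C1 drops to a single bond. N9-N2 is drawn as a single bond on both sides of the arrow.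

The result is `CC(=O)O[C@H:1]1[CH2:5][CH:4]=[N:9][NH:2]1`, a five-membered ring of C1, N2, N9, C4 and C5 that bears no formal charges. No hydrogen shifts between atoms: each of these carbons and N2 keeps the hydrogens it has in the partners. The acetate group stands outside the ring, on C1, and no bond within it changes.

What remains is the height of this saddle point.

Each number in a solvent rests on single points at the gas-phase geometries, in electronic energy at B3LYP-D3(BJ)/def2-SVP, and is set against the gas phase; the barrier is counted from the complex of the two partners; up to 0.5 kcal/mol counts as about the same.

The calculation finds a barrier of 12.0 kcal/mol in the gas phase for this step.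

In acetonitrile the conductor-like model lowers the barrier by 0.4 kcal/mol and SMD lowers it by 1.3 kcal/mol: the first counts as about the same as in the gas phase.

In toluene the conductor-like model lowers the barrier by 0.2 kcal/mol and SMD lowers it by 1.1 kcal/mol: the first counts as about the same as in the gas phase.

Acetonitrile and toluene leave the barrier about where the other does, 0.2 kcal/mol apart, both in the conductor-like model.

The bond N2-C1 joins the nitrogen end of the chain to the carbon that bears the acetate oxygen.

Charges are IAO charges.

The labelled atoms are C4, N9 and N2 of the chain and C1 and C5 of the double bond, and at them C4-C5 and N2-C1 form, C4-N9 drops to a double bond and C5-C1 drops to a single bond.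

The labelled atoms bear 0.23 e less charge, whatever its sign, at the transition state than at the reactant end of the path.

Take 100 steps computed alike whose labelled atoms bear over 0.10 e less charge, signs aside, at the transition state: acetonitrile in the conductor-like model lowers the barrier in 31 of them, leaves it about the same in 38 and raises it in 31; this step is among the 38 with about the same barrier; in SMD acetonitrile lowers this step's barrier.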